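Start with what the forecaster could see: the two structures, the bonds that change, the level, the medium and what was asked. What could it not see? Any number of the calculation.

Here is the step; read it from left to right: `CC[N+:2](=[CH2:7])[O-:9].C[C:1](C)=[CH:5]C(F)(F)F>>CC[N:2]1[CH2:7][C:1](C)(C)[C@@H:5](C(F)(F)F)[O:9]1`. As drawn, from left to right, this step is a 1,3-dipolar cycloaddition of a nitrone to an alkene. Partner A is `[CH2:7]=[N+:2]([O-:9])CC`, which bears N2, C7 and O9, and partner B is `C[C:1](C)=[CH:5]C(F)(F)F`, which bears C1 and C5.

What can you read off the drawing? In partner A, N2 carries the ethyl group and a formal positive charge. It is joined to C7 by a double bond and to O9, which has a formal negative charge. In partner B, a double bond links C1 and C5. C1 carries two methyl groups, and C5 carries the trifluoromethyl group. Two bonds form, C7-C1 and O9-C5. They close a five-membered ring of N2, C7, C1, C5 and O9. C7-N2 drops to a single bond, and so does C1-C5.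

Now follow the reasoning made from those structures. The forecaster reasoned that the trifluoromethyl group would polarise the alkene and make C5 the more electrophilic carbon, a premise that is probably mistaken, since that role should fall to the far carbon, C1. From that premise, the forecaster argued that the harder oxygen end of the dipole should reach C5 with the shorter bond. The forecaster expected C7-C1 to stay long at the transition state because the two methyl groups on C1 should hold that carbon back. The forecaster reasoned that the quaternary centre forming at C1 and the lost conjugation of the alkene should both add to the barrier above the complex of the two partners, but was mistaken on the second count: this alkene is not conjugated to begin with. The forecaster concluded that an exothermic step with both new bonds still long should have an early transition state.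

What does the calculation find? The path has a single stage, and the saddle point on it has a single imaginary frequency of 397i cm-1. In that mode, C7-C1 makes up 69% of the stretching of the two forming bonds in the imaginary mode, and O9-C5 makes up 31% of the stretching of the two forming bonds in the imaginary mode.

How long are the forming bonds at that point? Take the carbon-carbon contact: the optimised structure has a C7-C1 distance of 2.09 Å at the transition state. The forecast of 2.40 Å for C7-C1 is 0.31 Å longer than the calculated value. On the oxygen side, the same structure shows an O9-C5 distance of 2.12 Å. The forecast of 2.02 Å for O9-C5 is 0.10 Å shorter than the calculated value and counts as a hit. For scale, the product has a C7-C1 distance of 1.54 Å at the product end of the path and an O9-C5 distance of 1.41 Å.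

How far have the bonds come? For that question you need a measure: the charges are IAO charges and the bond orders are of Wiberg's kind, in the IAO basis, at B3LYP-D3(BJ)/def2-SVP. The forming bonds stand at a bond order of 0.44 for C7-C1 at the transition state and a bond order of 0.35 for O9-C5. Among the bonds already present in the partners, the transition state has a bond order of 1.33 for C7-N2, a bond order of 1.42 for C1-C5 and a bond order of 1.23 for N2-O9. In terms of bond order, C7-C1 has covered 45% of the way to its product bond order, and O9-C5 has covered 36% of the way to its product bond order. On average the two forming bonds stand at 40% of their change in bond order. The blind forecast that the transition state would be early does not hold: this is a central transition state.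

That leaves the energies. One convention comes into force here: energies are given in free energy (low modes after Grimme, 1 atm) at ωB97M-V/def2-TZVP//B3LYP-D3(BJ)/def2-SVP in the gas phase and a barrier is counted from the complex of the two partners, unless something else is named. For the step as a whole, the calculation has a -21.8 kcal/mol reaction energy between the minima at the two ends of the path, in free energy (low modes after Grimme, 1 atm) at ωB97M-V/def2-TZVP//B3LYP-D3(BJ)/def2-SVP in the gas phase. And the climb to the saddle point? With the saddle point and the minima on both sides kept as optimised at B3LYP-D3(BJ)/def2-SVP, the barrier in free energy (low modes after Grimme, 1 atm) above the complex of the two partners in the gas phase comes to 20.0 kcal/mol at B3LYP-D3(BJ)/def2-SVP, 19.8 kcal/mol at B3LYP-D3(BJ)/6-31G(d), 23.2 kcal/mol at ωB97X-D/6-311+G(d,p), 21.3 kcal/mol at ωB97X-D/def2-SVP and 22.6 kcal/mol at ωB97M-V/def2-TZVP. The blind forecast of 25.0 kcal/mol for the barrier in free energy (low modes after Grimme, 1 atm) above the complex of the two partners at ωB97M-V/def2-TZVP//B3LYP-D3(BJ)/def2-SVP in the gas phase lies 2.4 kcal/mol over the calculated value.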